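`C=C(OC)/[CH:6]=[CH:4]\[CH:2]=[CH:7]/[CH2:3]C(=O)OC`

The reacting carbon C3 carries a methyl ester group directly, and the reacting carbon C6 is bonded to a carbon that bears a methoxy group and a terminal methylene. The reaction as drawn is `C=C(OC)/[CH:6]=[CH:4]\[CH:2]=[CH:7]/[CH2:3]C(=O)OC>>C=C(OC)[CH2:6]/[CH:4]=[CH:2]\[CH:7]=[CH:3]\C(=O)OC`. As drawn, from left to right, this step is a [1,5]-sigmatropic hydrogen shift.

The reactant is an open chain with no ring anywhere in it. Reading from the methoxy end, the carbon with the methoxy group holds a double bond to the terminal methylene and a single bond to C6. C6 is doubly bonded to C4, C4 singly to C2, C2 doubly to C7, and C7 singly to C3. Both of these chain double bonds are drawn cis. The reactant therefore has three carbon-carbon double bonds, and the one in the enol ether unit stands outside the list of bonds that change. C3 is a methylene between C7 and the ester carbonyl carbon: it carries two hydrogens, and H3 is one of them. C6, C4, C2 and C7 each carry one hydrogen. The methoxy group and the ester group keep all their bonds as drawn.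

H3-C3 breaks and H3-C6 forms. The hydrogen thus ends on the carbon at the other end of the five-carbon stretch C3, C7, C2, C4, C6. In the same step, C3-C7 rises to a double bond and C2-C4 rises to a double bond, while C7-C2 drops to a single bond and C4-C6 drops to a single bond.

What is new in the product `C=C([CH2:6]/[CH:4]=[CH:2]\[CH:7]=[CH:3]\C(=O)OC)OC` is a methylene at C6, next to the enol ether carbon, and a diene whose double bond at C2 and C4 is cis and whose double bond at C3 and C7 is trans; C3 now bears one hydrogen and the ester group.

Both barriers count from the reactant at its lowest located minimum, at B3LYP-D3(BJ)/def2-SVP, with geometries and harmonic frequencies of that level, as an ideal gas at 298.15 K and 1 atm; in this class one molecule passes through the saddle point. From electronic to Gibbs free energy a barrier adds three changes: zero-point energy, thermal enthalpy, and entropy times minus the temperature. This reaction's barrier: 33.9 kcal/mol in electronic energy, 31.8 kcal/mol in free energy; the correction is -2.1 kcal/mol. In the 610 reactions counted for this class the median correction is -1.9 kcal/mol, four in five from -2.9 kcal/mol to -1.1 kcal/mol; here it lies inside that range. What to try on a further reaction of the class: take off 1.9 kcal/mol, allow a margin of 1.0 kcal/mol; at least four cases in five stayed inside that. 33.9 kcal/mol less 1.9 kcal/mol leaves 32.0 kcal/mol; computed: 31.8 kcal/mol; the gap, 0.2 kcal/mol, lies inside the margin.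

How often such an estimate holds was counted on some computed cases of the class; for further cases it may hold less often.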